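I start with what is drawn. The first partner is `[CH2:6]=[O+:2][O-:8]`, three atoms in a row: a methylene carbon C6, a positively charged O2, a negatively charged O8. The second is `O=C1CCC[CH:4]=[C:5]1Cl`, a six-membered ring with a ketone. C5 carries the chlorine and sits next to the carbonyl carbon. C4 carries one hydrogen and a ring methylene.

I commit to the bonds. C6-C5 forms. O8-C4 forms. C6-O2 drops to a single bond. C5-C4 drops to a single bond. That closes a five-membered ring holding both oxygens, joined to the six-membered ring, in `O=C1CCC[C@@H]2OOC[C@]12Cl`. The saddle point has the exo shape.

What would one say from the structures alone? The forecaster reasoned that this three-atom partner is high in energy and that its additions should go easily. The forecaster thought the ketone and the chlorine would work against the step, and it reasoned that bonding at a carbon without hydrogen would cost extra. It expected a barrier above that of a simple alkene. For the reaction energy the forecaster argued that two new single bonds would replace weaker bonding, and it expected the release to be tempered by the fused product.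

Now I need an energy, and a convention comes with it: what follows is electronic energy at ωB97M-V/def2-TZVP on geometries from B3LYP-D3(BJ)/def2-SVP in the gas phase wherever nothing else is named, with each barrier counted from the separated molecules. For the saddle point the calculation gives a barrier in electronic energy above the separated molecules at ωB97M-V/def2-TZVP//B3LYP-D3(BJ)/def2-SVP in the gas phase that comes to -5.4 kcal/mol. The blind forecast of 12.0 kcal/mol for the barrier in electronic energy above the separated molecules at ωB97M-V/def2-TZVP//B3LYP-D3(BJ)/def2-SVP in the gas phase was 17.4 kcal/mol too high. On the energy of the whole step: the blind forecast of -45.0 kcal/mol for the reaction energy in electronic energy between the separate, relaxed molecules of the two sides at ωB97M-V/def2-TZVP//B3LYP-D3(BJ)/def2-SVP in the gas phase was 23.0 kcal/mol too high.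

Next question: from where do I count? With the other starting point I get a barrier in electronic energy above the complex of the two partners at ωB97M-V/def2-TZVP//B3LYP-D3(BJ)/def2-SVP in the gas phase that comes to 6.7 kcal/mol. At the geometry's own level, counted from the complex of the two partners the barrier in electronic energy at B3LYP-D3(BJ)/def2-SVP in the gas phase is 13.5 kcal/mol higher than counted from the separated molecules. One caution: in a basis of this size each partner borrows the other's basis functions once the two are close, which lowers the complex and the transition state by a few kcal/mol against the separated molecules (basis-set superposition).

Then the level. Same structures, other methods: keeping the structures of the saddle point and of the minima on both sides as B3LYP-D3(BJ)/def2-SVP gave them, the barrier in electronic energy above the separated molecules in the gas phase is -8.6 kcal/mol at B3LYP-D3(BJ)/def2-SVP, -8.3 kcal/mol at B3LYP-D3(BJ)/6-31G(d), -4.9 kcal/mol at B3LYP-D3(BJ)/def2-TZVP, -4.3 kcal/mol at ωB97X-D/6-311+G(d,p) and -5.4 kcal/mol at ωB97M-V/def2-TZVP. I take the shifts one at a time. With the other small basis, going from B3LYP-D3(BJ)/def2-SVP to B3LYP-D3(BJ)/6-31G(d)//B3LYP-D3(BJ)/def2-SVP, in electronic energy in the gas phase, moves the barrier, counted from the separated molecules, by 0.3 kcal/mol, which counts as about the same. With the triple-zeta basis, going from B3LYP-D3(BJ)/def2-SVP to B3LYP-D3(BJ)/def2-TZVP//B3LYP-D3(BJ)/def2-SVP, in electronic energy in the gas phase, raises the barrier, counted from the separated molecules, by 3.8 kcal/mol. With the other functional, going from B3LYP-D3(BJ)/def2-SVP to ωB97X-D/6-311+G(d,p)//B3LYP-D3(BJ)/def2-SVP, in electronic energy in the gas phase, raises the barrier, counted from the separated molecules, by 4.3 kcal/mol.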